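`[RhH:4]<-1(<-[CH2:5]=[CH:3]1CN(C)[C@H](C)Cn1c(nc2ccccc21)S)(<-[P:1](C)(C)C)(<-[C-]#[O+])<-[C-]#[O+]`

Your organic partner is a terminal alkene, C3 and C5, held side-on by Rh4. From C3 its chain runs through a methylene group to a tertiary amine bearing a methyl group, then on through a stereocentre with its own methyl group and a second methylene group to a ring nitrogen of a benzimidazole that carries a thiol group. Here is the step: `[RhH:4]<-1(<-[CH2:5]=[CH:3]1CN(C)[C@H](C)Cn1c(nc2ccccc21)S)(<-[P:1](C)(C)C)(<-[C-]#[O+])<-[C-]#[O+]>>[Rh:4](<-[P:1](C)(C)C)([C@H:3]([CH3:5])CN([C@@H](Cn1c2c(nc1S)cccc2)C)C)(<-[C-]#[O+])<-[C-]#[O+]`

The drawing shows an insertion of an alkene into a rhodium-hydrogen bond that gives the branched alkyl. What sits on the metal? At the start Rh4 carries trimethylphosphine and two carbon monoxide ligands. H4 is held there as well, as a hydride. Energies and structures stem from OrbMol v2, which is a neural network potential. Which atoms move? As drawn, C5-H4 forms, and Rh4-H4 and Rh4-C5 break. C3 stays on Rh4 and becomes the alkyl carbon.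

The drawing leaves two questions open. How does the alkene lie against Rh4-H4? The alkene starts turned across the bond from Rh4 to H4 and must line up on the way. How are the ligands placed around Rh4? One arrangement of the ligands was computed.

Now follow H4 as it travels from Rh4 to C5. Rh4-H4 runs from 1.57 Å at the start to 1.62 Å in the transition state. C5-H4 is 1.61 Å at the saddle point and 1.09 Å at the end. Rh4-C5 is 2.26 Å at the saddle, and at the transition state Rh4-C3 stands at 2.16 Å. At the transition state C3-C5 is 1.42 Å; it is 1.39 Å at the start and 1.54 Å at the end. Look next at the angles among the four atoms taking part. At the saddle point the angle C3-Rh4-H4 comes to 79°, and the angle Rh4-H4-C5 is 89° at the transition state. The phosphine moves as well. Rh4-P1 is 2.35 Å at the start and 2.30 Å at the saddle point. At the end Rh4 holds C3, the phosphine and both carbon monoxide ligands, and C5 is a methyl group.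

OrbMol v2 aims to copy ωB97M-V/def2-TZVPD, and a small network trained at that level on similar steps corrected the electronic energies. What does the step cost? Gas-phase electronic energy is meant, measured from the starting form. You face a climb of 15.4 kcal/mol to the saddle point. The barrier comes from one initial conformer. The step ends 2.6 kcal/mol below its start. The electronic energies hold no zero-point energy, while a hydrogen moves in this step. Only this one step of the cycle was calculated.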